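`C[C:6]1=[CH:7][O:8][CH2:9]1`

What has to be made and broken among the bonds at C6, C7, O8 and C9 can be read from the drawn reaction: `C[C:6]1=[CH:7][O:8][CH2:9]1>>C[C:6]([CH:7]=[O:8])=[CH2:9]`. The step drawn here, read from left to right, is a four-electron ring opening of a 2H-oxete.

What is the reactant? It is a four-membered ring of three carbon atoms and one oxygen atom. O8 is bonded to C7 and to C9, and C9 is bonded to O8 and to C6. The ring holds one double bond, the one between C6 and C7.

What stands on these atoms beyond the ring bonds? C6 bears a methyl group, outside the ring. C7 bears one hydrogen and C9 bears two. O8 bears nothing further. The methyl group has no bond among those that change.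

Which bond is lost? O8-C9 breaks. This is the one bond that goes. The list of changes holds no bond between two atoms that were unbonded in the reactant.

What becomes of the other three bonds? O8-C7 rises to a double bond. C6-C9 rises to a double bond. C7-C6 drops to a single bond.

What is the product? It is the open chain `[CH2:9]=[C:6](C)[CH:7]=[O:8]`, with no ring left. New in it are an aldehyde group, with C7 as its carbon and O8 as its oxygen, and a methylene end at C9.

Does any hydrogen change its place? C7 keeps its one hydrogen, C9 its two and the methyl group its three. The two molecules are isomers, each with four carbon atoms, six hydrogen atoms and one oxygen atom.

Counted from the reactant at its lowest located minimum; in this class one molecule passes through the saddle point; all at B3LYP-D3(BJ)/def2-SVP in the gas phase, the geometries and harmonic frequencies too. Vibrations keep half a quantum each even at absolute zero: the zero-point energy; its change on the way to the saddle point goes into the barrier. 27.6 kcal/mol in electronic energy, 25.9 kcal/mol with zero-point energy: a correction of -1.7 kcal/mol. In the 212 reactions counted for this class the median correction is -1.8 kcal/mol, four in five from -2.0 kcal/mol to -1.3 kcal/mol. For a further reaction of the class: its electronic barrier less 1.8 kcal/mol, margin 0.5 kcal/mol: enough in at least four of five counted reactions. Here: 27.6 kcal/mol less 1.8 kcal/mol leaves 25.8 kcal/mol, against 25.9 kcal/mol computed: 0.1 kcal/mol apart, inside the margin.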